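Read the groups at the reacting atoms straight off the drawing: `COC(OC)[CH2:6][CH2:5][N+:3](C)(C)[O-:1]>>COC(OC)[CH:6]=[CH2:5].C[N:3](C)[OH:1]`. The step drawn here, read from left to right, is a Cope elimination. What sits on N3 in the reactant? You find two methyl groups, O1 and the methylene carbon C5, and the drawing gives N3 a formal positive charge and O1 a formal negative one, which makes this molecule an amine oxide. And what lies next to C5? That is C6, a second methylene carbon, which holds H6 and is also bonded to a carbon bearing two methoxy groups and one hydrogen. Now turn to the right-hand side, where you meet two separate molecules. One is `COC(OC)[CH:6]=[CH2:5]`, an alkene in which C6 carries the carbon with the two methoxy groups and C5 is a methylene end. The other is `C[N:3](C)[OH:1]`, an uncharged hydroxylamine in which N3 carries two methyl groups and O1 carries the former H6. Which bonds are new on this side? H6-O1 forms, and C6-C5 rises to a double bond. Which bonds are gone? H6-C6 breaks, and C5-N3 breaks. Reaction energies are differences between the separate, relaxed molecules of the two sides; the comparison is of electronic energies in the gas phase; the geometries come from B3LYP-D3(BJ)/def2-SVP and stay the same at both levels. This step's reaction energy reads 4.0 kcal/mol at B3LYP/def2-SVP and 10.8 kcal/mol at B3LYP-D3(BJ)/def2-SVP; that is a shift of +6.8 kcal/mol. For this class (61 counted steps), the median shift is +8.2 kcal/mol, with eight of ten between +6.5 kcal/mol and +10.3 kcal/mol; this step, one of those counted, lies inside that span. On a further step of the class, add 8.2 kcal/mol to the value at B3LYP/def2-SVP, and the result estimates its reaction energy at B3LYP-D3(BJ)/def2-SVP; the margin is 2.1 kcal/mol, as far as that span reaches from the median; what the margin covers is the shift's spread among the counted steps, not the error of either level. On this step: 4.0 kcal/mol plus 8.2 kcal/mol gives 12.2 kcal/mol; the calculation at B3LYP-D3(BJ)/def2-SVP has 10.8 kcal/mol, 1.4 kcal/mol away, inside the margin.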